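`C=CC[N+:8](=[CH2:2])[O-:7].Cl[C:5]#[CH:6]`

Five atoms carry the whole change: C2, N8 and O7 of `C=CC[N+:8](=[CH2:2])[O-:7]`, and C5 and C6 of `[CH:6]#[C:5]Cl`. At the saddle point these reacting atoms form a ring of five atoms. In the drawn reactant, N8 bears a formal positive charge, is doubly bonded to the methylene carbon C2 and singly bonded to O7, which bears the formal negative charge; an allyl group is the third substituent on N8. In the alkyne, C5 holds the chlorine and C6 a hydrogen. The labelled reaction is `C=CC[N+:8](=[CH2:2])[O-:7].Cl[C:5]#[CH:6]>>C=CC[N:8]1[CH2:2][C:5](Cl)=[CH:6][O:7]1`. Two bonds form: C2-C5 is a new bond between the methylene carbon and the chlorinated carbon, and O7-C6 is a new bond between the oxygen and the unsubstituted alkyne carbon. C2-N8 drops to a single bond. The triple bond of the alkyne is drawn as a double bond in `C=CC[N:8]1[CH2:2][C:5](Cl)=[CH:6][O:7]1`, whose chlorine remains on C5. The allyl double bond takes no part.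

The structures tell which bonds change; they give no energy. How high is the saddle point above the two reactants, and how does that height depend on the level at which the energy is evaluated? As a convention, energies are given in electronic energy at B3LYP-D3(BJ)/def2-SVP in the gas phase, unless something else is named, and a barrier is counted from the separated molecules. The saddle point and the minima on both sides were optimised at B3LYP-D3(BJ)/def2-SVP, and the calculation there finds a 7.7 kcal/mol barrier in electronic energy above the separated molecules at B3LYP-D3(BJ)/def2-SVP in the gas phase. The ring closure comes with a reaction energy of -55.2 kcal/mol in electronic energy between the separate, relaxed molecules of the two sides at B3LYP-D3(BJ)/def2-SVP in the gas phase.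

Every other level is a single point on these optimised structures. With the basis set kept, the next level yields a 6.4 kcal/mol barrier in electronic energy above the separated molecules at PBE0-D3(BJ)/def2-SVP//B3LYP-D3(BJ)/def2-SVP in the gas phase; going from B3LYP-D3(BJ)/def2-SVP to PBE0-D3(BJ)/def2-SVP//B3LYP-D3(BJ)/def2-SVP, in electronic energy in the gas phase, lowers the barrier, counted from the separated molecules, by 1.2 kcal/mol. Its value for the whole step is a reaction energy of -62.5 kcal/mol in electronic energy between the separate, relaxed molecules of the two sides at PBE0-D3(BJ)/def2-SVP//B3LYP-D3(BJ)/def2-SVP in the gas phase. Again in that basis set, a third level returns a 10.4 kcal/mol barrier in electronic energy above the separated molecules at ωB97X-D/def2-SVP//B3LYP-D3(BJ)/def2-SVP in the gas phase; going from B3LYP-D3(BJ)/def2-SVP to ωB97X-D/def2-SVP//B3LYP-D3(BJ)/def2-SVP, in electronic energy in the gas phase, raises the barrier, counted from the separated molecules, by 2.7 kcal/mol. It is accompanied by a reaction energy of -60.1 kcal/mol in electronic energy between the separate, relaxed molecules of the two sides at ωB97X-D/def2-SVP//B3LYP-D3(BJ)/def2-SVP in the gas phase. The remaining level differs in basis set as well, and its single points lead to an 11.2 kcal/mol barrier in electronic energy above the separated molecules at M06-2X/6-311+G(d,p)//B3LYP-D3(BJ)/def2-SVP in the gas phase. For the reaction as a whole the same single points correspond to a reaction energy of -55.8 kcal/mol in electronic energy between the separate, relaxed molecules of the two sides at M06-2X/6-311+G(d,p)//B3LYP-D3(BJ)/def2-SVP in the gas phase. Against the level of the geometry, going from B3LYP-D3(BJ)/def2-SVP to M06-2X/6-311+G(d,p)//B3LYP-D3(BJ)/def2-SVP, in electronic energy in the gas phase, raises the barrier, counted from the separated molecules, by 3.5 kcal/mol.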